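On seeing the two structures, the forecaster thought of a weak dipole. The step in question is `[N-:6]=[N+:9]=[O:8].CC(C)(C)OC(=O)[CH:3]=[CH2:1]>>CC(C)(C)OC(=O)[C@H:3]1[O:8][N:9]=[N:6][CH2:1]1`. As drawn, from left to right, this step is a 1,3-dipolar cycloaddition of nitrous oxide to an alkene. Partner A is `[N-:6]=[N+:9]=[O:8]`, which bears N6, O8 and N9, and partner B is `[CH2:1]=[CH:3]C(=O)OC(C)(C)C`, which bears C1 and C3. N6 and O8 are the two terminal atoms of partner A, with N9 between them. Partner B has its double bond between C1 and C3. The ester group stands on C3, and C1 is a methylene end. O8 forms a new bond to C3 and N6 forms a new bond to C1, while C3-C1 and O8-N9 each drop to a single bond. In the product N9 stays bonded to both N6 and O8, and a double bond joins N9 to N6. The product is a five-membered ring that holds O8, N9, N6, C1 and C3.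

The forecaster reasoned that nitrous oxide would be a poor nucleophile and a poor electrophile at once. It reasoned that both terminal atoms were electronegative and that little dipolar character was on offer. The forecaster judged that the barrier should be high for this step. The forecaster assumed that the ester group would withdraw electron density from the alkene. It pictured partner A acting mostly as a nucleophile through N6 toward C1. The forecaster argued that C1 would be the more electrophilic end. It expected N6-C1 to be the shorter of the two forming bonds and O8-C3 the longer. The forecaster expected a strongly exothermic step, yet partner A would have to bend and distort considerably. It concluded that the transition state should be central, with both forming bonds still long.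

The energies come first. Unless something else is named, barriers are counted from the separated molecules and given in electronic energy, in the gas phase, at ωB97M-V/def2-TZVP//B3LYP-D3(BJ)/def2-SVP. In the calculation, the path has a single stage. The overall balance of the step is a -9.2 kcal/mol reaction energy at ωB97M-V/def2-TZVP//B3LYP-D3(BJ)/def2-SVP in the gas phase, in electronic energy, between the separate, relaxed molecules of the two sides. Reaching the saddle point means reshaping both molecules. The electronic distortion energy of partner B at B3LYP-D3(BJ)/def2-SVP in the gas phase, 8.2 kcal/mol, is smaller than that of partner A, 34.6 kcal/mol. The 34.6 kcal/mol of electronic energy to distort partner A, the 8.2 kcal/mol of electronic energy to distort partner B and the electronic interaction energy of -20.1 kcal/mol between them add up to the barrier of 22.7 kcal/mol in electronic energy above the separated molecules at B3LYP-D3(BJ)/def2-SVP in the gas phase. The final figure for the climb is a barrier of 27.9 kcal/mol at ωB97M-V/def2-TZVP//B3LYP-D3(BJ)/def2-SVP in the gas phase, in electronic energy, above the separated molecules. The blind forecast of 28.0 kcal/mol for the barrier in electronic energy above the separated molecules at ωB97M-V/def2-TZVP//B3LYP-D3(BJ)/def2-SVP in the gas phase was 0.1 kcal/mol too high, which counts as a hit.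

Next comes the geometry of the saddle point. There the reacting atoms form a ring of five atoms, and the ester carbonyl on C3 is s-cis. The optimised structure has O8-C3 at 2.11 Å at the transition state. The forecast of 2.32 Å for O8-C3 was 0.21 Å too long. Across the ring stands N6-C1 at 1.92 Å. The forecast of 2.10 Å for N6-C1 was 0.18 Å too long. The product supplies the yardstick, with O8-C3 at 1.44 Å at the product end of the path and N6-C1 at 1.47 Å.

The bond orders are of Wiberg's kind, in the IAO basis and the charges are IAO charges, at B3LYP-D3(BJ)/def2-SVP. In those terms the saddle point has O8-C3 with a bond order of 0.32 at the transition state and N6-C1 with a bond order of 0.50. Among the bonds already drawn stand O8-N9 with a bond order of 1.40, C3-C1 with a bond order of 1.44 and N6-N9 with a bond order of 2.07. O8-C3 has covered 34% of the way to its product bond order, and N6-C1 has covered 50% of the way to its product bond order. On average the two forming bonds stand at 42% of their change in bond order, and the structure has a synchronicity of 0.81 at the transition state. The blind forecast that the transition state would be central holds: the transition state is central.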